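I start with what is drawn: `CC(=O)[N-:6]/[N+:2](C)=[N:5]/C.C1C[CH:7]=[CH:4]O1>>CC(=O)[N:6]1[N:2](C)[N:5](C)[C@@H:7]2CCO[C@H:4]12`. Three nitrogens sit in a row, N5, N2 and N6. N2 carries a methyl group and the formal positive charge. N5 carries a methyl group too. N6 carries the formal negative charge and an acetyl group. The partner is `[CH:7]1=[CH:4]OCC1`, a ring of five atoms with its oxygen on C4. C7 and C4 are the two ends of its double bond. Two bonds form, N5-C7 and N6-C4.

Now the second member: `C/[N:5]=[N+:2](\C)[N-:6]C` takes the same partner. A methyl group stands on N6 in place of the acetyl group. That is the one change. It sits on N6, an atom that gains a bond.

What should the swap do? The forecaster reasoned that a methyl group on N6 would leave the dipole rich in electrons. It thought the orbital match with an equally rich partner would be poor, and that the barrier would be high. The forecaster reasoned that an acetyl group would pull density out of N6 and make N5 readier for attack by C7. It judged that the loss of availability at N6 would matter less than that gain. The forecaster expected the acetyl member to have the lower barrier, and it guessed how wide the gap would be.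

Unless the sentence names something else, read every energy as electronic energy at ωB97M-V/def2-TZVP on geometries from B3LYP-D3(BJ)/def2-SVP in the gas phase and every barrier as measured from the separated molecules. The blind forecast that the acetyl member would have the lower barrier holds: the barrier in electronic energy above the separated molecules at ωB97M-V/def2-TZVP//B3LYP-D3(BJ)/def2-SVP in the gas phase for the methyl member, 23.9 kcal/mol, is higher than that for the acetyl member, 8.9 kcal/mol. On the size of the gap, the blind forecast of 3.0 kcal/mol for the gap by which the acetyl member would lie below the other, both barriers taken in electronic energy above the separated molecules at ωB97M-V/def2-TZVP//B3LYP-D3(BJ)/def2-SVP in the gas phase, came out 12.0 kcal/mol too small. With the acetyl group on N6, the barrier in electronic energy above the separated molecules at ωB97M-V/def2-TZVP//B3LYP-D3(BJ)/def2-SVP in the gas phase of the acetyl member lies 15.0 kcal/mol below that of the methyl member. A second pair of barriers comes from the geometry calculation itself: the barrier in electronic energy above the separated molecules at B3LYP-D3(BJ)/def2-SVP in the gas phase for the methyl member, 18.4 kcal/mol, is higher than that for the acetyl member, 0.7 kcal/mol.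

Now the transition states, one bond at a time. The change sits on N6. The next bond to ask about is N6-C4. N6-C4 at the transition state of the methyl member, 2.15 Å, is shorter than that bond at the transition state of the acetyl member, 2.22 Å. Then comes the other new bond. N5-C7 at the transition state of the methyl member, 2.18 Å, is longer than that bond at the transition state of the acetyl member, 2.12 Å. Inside the methyl member, N5-C7 at the transition state of the methyl member, 2.18 Å, and N6-C4, 2.15 Å, are about the same. Inside the acetyl member, N5-C7 at the transition state of the acetyl member, 2.12 Å, is shorter than N6-C4, 2.22 Å.

For how far a bond has come I need a measure: bond orders are Wiberg bond orders in the IAO basis, at B3LYP-D3(BJ)/def2-SVP. At the transition state of the methyl member, N5-C7 and N6-C4 are about equally far along. The two members are about the same in the share of its change in bond order that N5-C7 has made and the share of its change in bond order that N6-C4 has made, all at the transition state. The transition state is early in both members.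

Where does the step end? The reaction energy in electronic energy between the separate, relaxed molecules of the two sides at ωB97M-V/def2-TZVP//B3LYP-D3(BJ)/def2-SVP in the gas phase for the methyl member, -38.2 kcal/mol, is higher than that for the acetyl member, -46.2 kcal/mol.

Does the N6-C4 distance at the transition state go along with the barrier here?

In this pair the lower barrier in electronic energy above the separated molecules at ωB97M-V/def2-TZVP//B3LYP-D3(BJ)/def2-SVP in the gas phase goes with the longer N6-C4 distance at the transition state.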